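`C[C:6]1=[CH:9][CH:1]=[CH:7]C1.O=C/[CH:2]=[CH:3]/Cl`

Every member of this series carries one varied group on C6, a ring carbon at the end of the diene, and every member meets the same dienophile, `O=C/[CH:2]=[CH:3]/Cl`, with an aldehyde group on C2 and a chlorine on C3. The four dienes are `C[C:6]1=[CH:9][CH:1]=[CH:7]C1` for the methyl member, `CC[C:6]1=[CH:9][CH:1]=[CH:7]C1` for the ethyl member, `CO[C:6]1=[CH:9][CH:1]=[CH:7]C1` for the methoxy member and `Cl[C:6]1=[CH:9][CH:1]=[CH:7]C1` for the chloro member. The drawn ring has five atoms. In it C6 is double-bonded to C9, C9 is joined to C1, C1 is double-bonded to C7, and a methylene carbon links C7 back to C6. For the methyl member the full change is `C[C:6]1=[CH:9][CH:1]=[CH:7]C1.O=C/[CH:2]=[CH:3]/Cl>>C[C@@:6]12C[C@@H:7]([CH:1]=[CH:9]1)[C@H:2](C=O)[C@H:3]2Cl`. Two bonds form, C6-C3 and C7-C2, and the atoms C6, C9, C1, C7, C2 and C3 make up a ring of six atoms at the transition state. In the same step C9-C1 rises to a double bond, C6-C9 drops to a single bond, C1-C7 drops to a single bond and C3-C2 drops to a single bond.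

The varied group thus sits directly on a reacting atom. The new bond C6-C3 joins the carbon bearing that group to the carbon bearing the chlorine of the dienophile, whereas C7, which carries a hydrogen, bonds to C2, the carbon bearing the aldehyde group. In the product C6 has four neighbours and no hydrogen: the varied group, the methylene carbon, C9 and C3. As drawn, the members fall into two groups by the atom attached to C6. In the methyl and ethyl members that atom is carbon, and the ethyl chain reaches one carbon beyond it; in the methoxy member it is oxygen, and in the chloro member it is chlorine.

The forecaster reasoned that the aldehyde group would make the dienophile poor in electrons and that the donating power of the diene would drive the reaction. The forecaster expected that the lone pair of the methoxy oxygen would push density into the diene and that this member would have the lowest barrier. The forecaster judged that the methyl and ethyl groups would be weak donors of almost equal electronic effect. It reasoned that the extra carbon of the ethyl chain would cost a little near the chlorine on C3, and that methyl should sit below ethyl. The forecaster expected that the chloro group would withdraw density from the diene and that its lone pairs would add repulsion near the chlorine on C3. The expected barriers should then rise from methoxy through methyl and ethyl to chloro.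

For the numbers that now come, unless something else is named, an energy here is an electronic energy at ωB97M-V/def2-TZVP on geometries from B3LYP-D3(BJ)/def2-SVP in the gas phase, and a barrier is counted from the separated molecules. The blind forecast that the barriers would rise in the order the methoxy member, the methyl member, the ethyl member and the chloro member does not hold: in rising order of the barrier in electronic energy above the separated molecules at ωB97M-V/def2-TZVP//B3LYP-D3(BJ)/def2-SVP in the gas phase: the ethyl member, 13.2 kcal/mol, and the methyl member, 13.3 kcal/mol, about the same; the chloro member, 14.9 kcal/mol, and the methoxy member, 15.1 kcal/mol, about the same. The four barriers span a range of 1.9 kcal/mol between the lowest and the highest value of the barrier in electronic energy above the separated molecules at ωB97M-V/def2-TZVP//B3LYP-D3(BJ)/def2-SVP in the gas phase in the series.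

Which other quantity changes from member to member along with the barrier? The reaction energy is the one to take up next. In rising order of the reaction energy in electronic energy between the separate, relaxed molecules of the two sides at ωB97M-V/def2-TZVP//B3LYP-D3(BJ)/def2-SVP in the gas phase: the ethyl member, -31.1 kcal/mol, and the methyl member, -31.1 kcal/mol, and the chloro member, -30.8 kcal/mol, about the same; the methoxy member, -26.9 kcal/mol.

How far apart do the two forming bonds stand at the transition state? The optimised structures show lengths of 2.11 Å for C6-C3 and 2.39 Å for C7-C2 at the transition state of the methyl member and lengths of 2.11 Å for C6-C3 and 2.39 Å for C7-C2 at the transition state of the ethyl member. The groups bound through oxygen and chlorine bring lengths of 2.11 Å for C6-C3 and 2.28 Å for C7-C2 at the transition state of the methoxy member and lengths of 2.12 Å for C6-C3 and 2.36 Å for C7-C2 at the transition state of the chloro member.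

For the progress of the two new bonds, bond orders are Wiberg bond orders in the IAO basis, at B3LYP-D3(BJ)/def2-SVP. On the side of the varied group, C6-C3 has made 44% of its change in bond order at the transition state of the methyl member, C6-C3 has made 44% of its change in bond order at the transition state of the methoxy member and C6-C3 has made 43% of its change in bond order at the transition state of the chloro member. On the side of the aldehyde group, C7-C2 has made 30% of its change in bond order at the transition state of the methyl member, C7-C2 has made 36% of its change in bond order at the transition state of the methoxy member and C7-C2 has made 32% of its change in bond order at the transition state of the chloro member. C6-C3 has made 44% of its change in bond order at the transition state of the ethyl member, and C7-C2 has made 30% of its change in bond order. The transition state is early in all four members.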